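Notes to self on the ring contraction `C[c:4]1[n:3][cH:5][c:2](C)[n:6]1C>>C/[C:4]([N:3]1[CH:5]=[C:2]1C)=[N:6]\C`. Start with what the drawing shows. The reactant `C[c:2]1[cH:5][n:3][c:4](C)[n:6]1C` is a five-membered ring with two nitrogens, N3 and N6. N6 carries a methyl group and sits between C4 and C2, and each of those two carbons carries a methyl group as well. C5 is the only ring carbon with a hydrogen; it links C2 to N3. N3 has no substituent outside the ring.

In the product `C/[N:6]=[C:4](\C)[N:3]1[CH:5]=[C:2]1C` the five-membered ring is gone. N6-C2 breaks, which frees N6 from the C2 side, and C2-N3 forms, so N3, C5 and C2 now make a three-membered ring. C4 stays attached to N3 and hangs outside that small ring, still bearing its methyl group and N6. At the saddle point the reacting atoms form a ring of four atoms.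

Questions for these notes: how high is the climb to that saddle point, and how does the number move when the energy is re-evaluated at the other levels on the same set of optimised structures? What does the reaction energy look like at each level?

Convention, said a single time: the level is B3LYP-D3(BJ)/def2-SVP in the gas phase and the energies are given in electronic energy, unless something else is named; a barrier is counted from the minimum at the reactant end of the path.

Barriers, own level of the geometries at the front and then the other levels: with the saddle point and the minima on both sides kept as optimised at B3LYP-D3(BJ)/def2-SVP, the barrier in electronic energy above the minimum at the reactant end of the path in the gas phase comes to 108.7 kcal/mol at B3LYP-D3(BJ)/def2-SVP, 108.2 kcal/mol at B3LYP/def2-SVP and 110.7 kcal/mol at ωB97M-V/def2-TZVP.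

Now the reaction energies, same order of levels. For the geometry's own level the calculation gives a 93.4 kcal/mol reaction energy in electronic energy between the minima at the two ends of the path at B3LYP-D3(BJ)/def2-SVP in the gas phase. The next single point gives a 92.5 kcal/mol reaction energy in electronic energy between the minima at the two ends of the path at B3LYP/def2-SVP//B3LYP-D3(BJ)/def2-SVP in the gas phase. The third level gives an 89.3 kcal/mol reaction energy in electronic energy between the minima at the two ends of the path at ωB97M-V/def2-TZVP//B3LYP-D3(BJ)/def2-SVP in the gas phase.

Then the shifts of the barrier against the geometry's own level. The calculation finds that, in electronic energy in the gas phase, the change from B3LYP-D3(BJ)/def2-SVP to B3LYP/def2-SVP//B3LYP-D3(BJ)/def2-SVP moves the barrier, counted from the minimum at the reactant end of the path, by 0.4 kcal/mol, which counts as about the same. For the remaining level, in electronic energy in the gas phase, the change from B3LYP-D3(BJ)/def2-SVP to ωB97M-V/def2-TZVP//B3LYP-D3(BJ)/def2-SVP raises the barrier, counted from the minimum at the reactant end of the path, by 2.0 kcal/mol.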